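In `Br[C:8]#[N+:2][O-:7].COC(=O)[C:1]#[C:4]C(C)(C)C>>COC(=O)[c:1]1[o:7][n:2][c:8](Br)[c:4]1C(C)(C)C`, two bonds have to be made, C8-C4 and O7-C1. As drawn, from left to right, this step is a 1,3-dipolar cycloaddition of a nitrile oxide to an alkyne. The two triple bonds are gone on the product side: C8-N2 and C4-C1 each stand there as a bond of the ring. On the left stands bromonitrile oxide, in which C8 carries the bromine and is triple-bonded to N2, while N2, with a formal positive charge, is singly bonded to O7, with a formal negative charge. Its partner is an alkyne with C1 and C4 as the two triple-bonded carbons: C1 carries a methyl ester group, attached through the carbonyl carbon, and C4 carries a tert-butyl group. On the right stands one molecule, an isoxazole, with a five-membered ring of O7, N2, C8, C4 and C1 in that order and no formal charge on any atom. The new carbon-carbon bond links the carbon that bears bromine to the carbon that bears the tert-butyl group, and the new carbon-oxygen bond links the ester-bearing carbon to the oxygen. A reaction energy is the difference between the separate, relaxed molecules of the two sides; the two levels differ in how the energy is computed, not in the structures: the geometries are those of B3LYP-D3(BJ)/def2-SVP; the comparison is of electronic energies in the gas phase. For this step the calculation gives a reaction energy of -80.9 kcal/mol at M06-2X/def2-TZVP and of -86.1 kcal/mol at ωB97M-V/def2-TZVP, a shift of -5.2 kcal/mol. Within the class, over 231 counted steps, shifts run from -5.4 kcal/mol to -3.9 kcal/mol in eight cases of ten, with a median of -4.8 kcal/mol; among those counted, this step lies inside that span. On a further step of the class, its reaction energy at M06-2X/def2-TZVP less 4.8 kcal/mol stands for the one at ωB97M-V/def2-TZVP; 0.9 kcal/mol is the margin, that span's farthest reach from its median; that margin is on the change of level alone. Worked on this step, -80.9 kcal/mol less 4.8 kcal/mol makes -85.7 kcal/mol; the calculation at ωB97M-V/def2-TZVP has -86.1 kcal/mol; the difference, 0.4 kcal/mol, is inside the margin.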